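In `CC(C)(c1ccc([N+](=O)[O-])cc1)[CH:8]=[O+:4][BH3-:5]>>CC(C)(c1ccc([N+](=O)[O-])cc1)[CH2:8][O:4][BH2:5]`, H5-C8 forms. In the same step, B5-H5 breaks. The step drawn here, read from left to right, is a hydride shift from boron to carbon in the Lewis adduct of a borane and a carbonyl compound. The reactant, `[BH3-:5][O+:4]=[CH:8]C(C)(C)c1ccc([N+](=O)[O-])cc1`, has O4 doubly bonded to C8 and singly bonded to B5, with a formal positive charge on O4 and a formal negative charge on B5. B5 carries three hydrogens, H5 among them, and O4 is its one neighbour that is not a hydrogen. C8 carries one hydrogen and is bonded to a carbon that bears two methyl groups and a benzene ring. On that ring, a nitro group stands para to the carbon bearing the two methyl groups. In the product, `[BH2:5][O:4][CH2:8]C(C)(C)c1ccc([N+](=O)[O-])cc1`, C8-O4 drops to a single bond, and C8 carries two hydrogens, one of them the former H5. O4 is an uncharged oxygen with two single bonds, one to C8 and one to B5. B5 is uncharged and has three bonds: two to its remaining hydrogens and one to O4. As its zero a barrier has the reactant at its lowest located minimum; nothing was optimised in a solvent model: the gas-phase geometries are kept, and the energy in such a model is computed on them as they are; the barriers told here are electronic energies, all at B3LYP-D3(BJ)/def2-SVP. For this step a barrier of 18.4 kcal/mol in a conductor-like polarizable continuum model of acetonitrile stands beside one of 19.0 kcal/mol in the SMD (solvation model based on density) continuum model of acetonitrile: the change of model shifts the barrier by +0.6 kcal/mol. Across the 257 steps counted in this class, the same change of model shifts the barrier by +0.6 kcal/mol in the median, and by +0.3 kcal/mol to +0.8 kcal/mol in eight of ten; this step belongs to those counted and lies within that span. Turning to a further step of this class, the barrier in the SMD model of acetonitrile is estimated as the one in the conductor-like model of acetonitrile plus 0.6 kcal/mol, in most cases within 0.3 kcal/mol, the farthest that the span runs from its median; no error of a continuum model is in that margin, only the spread of the shift. For the step at hand, 18.4 kcal/mol plus 0.6 kcal/mol gives 19.0 kcal/mol, the very value computed in the SMD model of acetonitrile, to the tenth; had nothing been added, 0.6 kcal/mol would lie between the two.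

How often such an estimate holds was counted on some computed cases of the class; for further cases it may hold less often.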